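`O=[c:9]1[o:5][c:2](-c2ccc(-c3ccncc3)s2)[n:3][s:4]1`

C2-O5 and S4-C9 are the two bonds to break in `O=[c:9]1[o:5][c:2](-c2ccc(-c3ccncc3)s2)[n:3][s:4]1>>O=[C:9]=[O:5].c1cc(-c2ccc([C:2]#[N+:3][S-:4])s2)ccn1`. The step drawn here, read from left to right, is a loss of carbon dioxide from a 1,3,4-oxathiazol-2-one to a nitrile sulfide. No pair of atoms that stood apart in the reactant gains a bond, so the step makes nothing between separate atoms.

What does the reactant look like around those two bonds? It is a single neutral molecule built on a five-membered ring of C9, O5, C2, N3 and S4. Three of the five ring atoms are heteroatoms. C9 stands between O5 and S4 and carries a carbonyl oxygen outside the ring. O5 links C9 to C2, and N3 links C2 to S4.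

What sits at the reacting atoms? C2 carries the one carbon substituent of the ring, a thiophene joined through a carbon next to its sulfur. The other carbon next to that sulfur bears a pyridine ring, attached at the carbon opposite the pyridine nitrogen. O5, N3 and S4 carry no substituent, and the ring atoms carry no hydrogen.

Which fragments do the two cuts give? One holds C9, O5 and the carbonyl oxygen. The other holds C2, N3 and S4, with the thiophene and pyridine rings still on C2. No bond of either of those two rings changes.

What is new in the products? In `O=[C:9]=[O:5]`, C9-O5 rises to a double bond, so C9 bears two double bonds to oxygen. In `[S-:4][N+:3]#[C:2]c1ccc(-c2ccncc2)s1`, C2-N3 is drawn as a triple bond, N3 bears a formal positive charge, and S4 is a terminal atom with a formal negative charge.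

Geometries from B3LYP-D3(BJ)/def2-SVP; on them electronic energies in the gas phase, barriers from the reactant at its lowest located minimum. 41.3 kcal/mol at M06-2X/def2-TZVP, 42.6 kcal/mol at ωB97M-V/def2-TZVP: this step's barrier moves by +1.3 kcal/mol between the two. The class's own record, 170 steps computed alike: a median move of +1.1 kcal/mol, eight of ten from +0.7 kcal/mol to +1.2 kcal/mol: this step lies over the upper end of that span. A next step of this class computed alike: its barrier at M06-2X/def2-TZVP plus the class's median, give or take 0.4 kcal/mol, is what to expect at ωB97M-V/def2-TZVP: it held in eight of ten or more of these steps. This step's own sum, 42.4 kcal/mol, misses its barrier at ωB97M-V/def2-TZVP by 0.2 kcal/mol: within the allowance; that allowance is the span's longer side: a step can lie beyond the nearer end of the span and within the allowance; taken as it is, the barrier at M06-2X/def2-TZVP misses that at ωB97M-V/def2-TZVP by 1.3 kcal/mol; this step is itself among the 170 steps counted.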